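How far along its path does the saddle point of this step lie, and where does that place the step among its like?

The drawn reaction is `CCC(C)=[C:9]=[O:8].CO[C:7](C)=[C:2]=O>>CC/C(C)=[C:9]1\[O:8][C:2](=O)[C@@:7]1(C)OC`, and the groups at its reacting atoms can be read straight from it. On C7 sit a methyl group and a methoxy group, and C7 is doubly bonded to C2. C2 carries a doubly bonded oxygen that has no label, and it bears no other group. These atoms belong to the ketene `CO[C:7](C)=[C:2]=O`. In the other ketene, `CCC(C)=[C:9]=[O:8]`, C9 is doubly bonded to O8. C9 is also doubly bonded to an unlabelled carbon, and that neighbouring carbon bears an ethyl group and a methyl group. The reacting atoms of this partner are thus C9 and O8, the carbon and oxygen of its ketene carbonyl, while the methoxy-bearing ketene reacts through the carbon-carbon double bond C7-C2.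

As drawn, from left to right, this step is a [2+2] cycloaddition of two ketenes to a 4-alkylidene beta-lactone (the diketene type).

Now the account of the bonds. Two bonds form. C7-C9 is a new carbon-carbon bond between the methoxy-bearing carbon of one ketene and the carbonyl carbon of the other. C2-O8 is a new carbon-oxygen bond between the carbonyl carbon of the first ketene and the oxygen of the second. No bond breaks outright. C7-C2 drops to a single bond, and C9-O8 drops to a single bond.

The product is `CC/C(C)=[C:9]1\[O:8][C:2](=O)[C@@:7]1(C)OC`. The drawn product contains a four-membered ring. Going round it, one meets C9, O8, C2 and C7. C7 now has four single bonds, to its methyl group, its methoxy group, C9 and C2, and it is drawn as a stereocentre. C2 keeps its double bond to the unlabelled oxygen and is now also bonded to O8, which gives a lactone carbonyl. C9 keeps its double bond to the carbon with the ethyl and methyl groups, and that carbon stands outside the ring.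

Energies are electronic, at B3LYP-D3(BJ)/def2-SVP in the gas phase, counted from the complex of the two partners; how far a bond has come means the share made of its change in Wiberg bond order between the path's two ends. This step's barrier is 20.1 kcal/mol and its reaction energy -36.1 kcal/mol. The saddle point in numbers: C7-C9 2.11 Å (bond order 0.32) and C2-O8 2.24 Å (bond order 0.16). At the saddle point the two forming bonds have come 24% of their way on the mean; its class, 251 steps computed alike, has a median of 33%, with eight of ten from 26% to 44%: this step lies under the lower end of that span. Halved at the median of their reaction energies, -30.8 kcal/mol, these steps show a median of 28% at the saddle points of the more downhill half and of 39% in the other half: in this class the bonds have come less far at the saddle points of the more downhill steps; this step is of the more downhill half. Three classes computed alike, in the order of their median reaction energies, each with that median and with the median of how far the bonds have come at its saddle points: 57 steps of the kind a 1,3-dipolar cycloaddition of an azomethine imine to an alkyne: -58.7 kcal/mol, 24%; this step's own class, 251 steps: -30.8 kcal/mol, 33%; 54 steps of the kind an ester pyrolysis (syn elimination of an acid from a carboxylic or carbonic ester): +9.6 kcal/mol, 53%. Of every 100 steps of this step's class 97 have the bond in C7-C9's place further along at the saddle point, 0 the one in C2-O8's place, and in 3 the two are level or no call can be made; in this step C7-C9 is the further along. On a next step of this step's class allow for 11 points to either side of the class's median: eight of ten or more of its steps lie within that; less far the more downhill that next step is.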